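The first thought on seeing the structures goes to what the drawing itself holds: `CC/[CH:3]=[N+:5](/C)[CH2-:4].OC[C:7]#[CH:8]>>CC[C@H:3]1[N:5](C)[CH2:4][CH:8]=[C:7]1CO`. The step drawn here, read from left to right, is a 1,3-dipolar cycloaddition of an azomethine ylide to an alkyne. Partner A is `[CH2-:4]/[N+:5](C)=[CH:3]\CC`, which bears C3, C4 and N5, and partner B is `[CH:8]#[C:7]CO`, which bears C7 and C8. In partner A, the nitrogen N5 carries a methyl group and a formal positive charge. C4 is a methylene end with a formal negative charge, and C3 carries an ethyl group and is double-bonded to N5. In partner B, C7 carries the hydroxymethyl group and C8 carries a hydrogen. The bonds C3-C7 and C4-C8 form in the same step, and the product is a ring of five atoms: C3, N5, C4, C8 and C7. In that ring C3-N5 drops to a single bond, and a double bond remains between C7 and C8.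

The forecaster judged partner A to be a high-energy, highly reactive molecule because it found no stabilizing group on C3 or C4. The forecaster assumed that partner B would also be unactivated. It reasoned that the hydroxymethyl group on C7 would be weakly withdrawing and would do little electronically. The intrinsic barrier should then be low. The forecaster argued that the main cost in free energy would come from bringing two molecules together and freezing their rotations. The forecaster expected the two forming bonds to differ. The forecaster pictured C4 as the bare and most nucleophilic end of partner A, and C8 as the unsubstituted alkyne carbon. It reasoned that C4-C8 would be the more advanced bond. The forecaster thought that C3-C7 would lag and be noticeably longer, because the ethyl group and the hydroxymethyl group would make a less favourable pairing. The charge distribution of partner A should also disfavour that pairing. Both distances should stay well beyond their product values, with the ring still quite open. The forecaster concluded that the transition state would be early, because the step should be strongly exergonic and partner A very reactive.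

The calculation starts with the height of the climb. Unless the sentence names something else, read every energy as free energy (low modes after Grimme, 1 M) at ωB97M-V/def2-TZVP on geometries from B3LYP-D3(BJ)/def2-SVP in the gas phase and every barrier as measured from the separated molecules. Read that way, the step has a 12.5 kcal/mol barrier in free energy (low modes after Grimme, 1 M) above the separated molecules at ωB97M-V/def2-TZVP//B3LYP-D3(BJ)/def2-SVP in the gas phase. The blind forecast of 16.0 kcal/mol for the barrier in free energy (low modes after Grimme, 1 M) above the separated molecules at ωB97M-V/def2-TZVP//B3LYP-D3(BJ)/def2-SVP in the gas phase lies 3.5 kcal/mol over the calculated value. Across the whole step comes a reaction energy that comes to -69.8 kcal/mol in free energy (low modes after Grimme, 1 M) between the separate, relaxed molecules of the two sides at ωB97M-V/def2-TZVP//B3LYP-D3(BJ)/def2-SVP in the gas phase.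

Bending the two molecules into their saddle-point shapes has a price: the electronic distortion energy of partner A at B3LYP-D3(BJ)/def2-SVP in the gas phase, 5.8 kcal/mol, and that of partner B, 5.2 kcal/mol, are about the same. Once the bent partners are in contact, the calculation has an electronic interaction energy of -14.1 kcal/mol between the two distorted partners at the transition state at B3LYP-D3(BJ)/def2-SVP in the gas phase.

The frontier orbitals offer a view of the separated molecules. Partner A has the HOMO of partner A at -4.1 eV at B3LYP-D3(BJ)/def2-SVP and the LUMO of partner A at 0.0 eV at B3LYP-D3(BJ)/def2-SVP. Partner B has the HOMO of partner B at -7.5 eV at B3LYP-D3(BJ)/def2-SVP and the LUMO of partner B at 0.4 eV at B3LYP-D3(BJ)/def2-SVP. Set crosswise, the gap from the HOMO of partner B to the LUMO of partner A at B3LYP-D3(BJ)/def2-SVP, 7.5 eV, is larger than the gap from the HOMO of partner A to the LUMO of partner B at B3LYP-D3(BJ)/def2-SVP, 4.5 eV.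

Charges and bonds are read on one convention: the bond orders are of Wiberg's kind, in the IAO basis and the charges are IAO charges, at B3LYP-D3(BJ)/def2-SVP. Between the two molecules, partner A has given up 0.15 e of charge at the transition state, and partner B has taken up 0.15 e of charge at the transition state.

The saddle point itself has a single imaginary frequency of 250i cm-1. Of the stretching of the two forming bonds in the imaginary mode, C3-C7 makes up 38%.

Now the geometry of that structure. The optimised saddle point has a C3-C7 distance of 2.54 Å at the transition state. The forecast of 2.45 Å for C3-C7 is 0.09 Å shorter than the calculated value and counts as a hit. The other forming bond shows a C4-C8 distance of 2.52 Å. The forecast of 2.20 Å for C4-C8 is 0.32 Å shorter than the calculated value. The finished ring has a C3-C7 distance of 1.51 Å at the product end of the path and a C4-C8 distance of 1.50 Å.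

The bonding at the saddle point comes next. The two new links carry a C3-C7 bond order of 0.18 at the transition state and a C4-C8 bond order of 0.21. Within partner A the structure shows a C3-N5 bond order of 1.34 and a C4-N5 bond order of 1.34. Within partner B it shows a C7-C8 bond order of 2.64. The pair of forming bonds has a synchronicity of 0.93 at the transition state. At the transition state, C4-C8 and C3-C7 are about equally far along. Along the path the bonds change in one stage. C3-C7 stands at 15% of its change in bond order at the transition state, and C4-C8 stands at 18% of its change in bond order. On average the two forming bonds stand at 16% of their change in bond order. The blind forecast that the transition state would be early holds: the saddle point is early.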